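Let us start with what you can read off the drawing. The reactant `N[C@H:3]1C[O:9][C:7]1=[O:5]` is a ring of four atoms. C7 sits in that ring and carries the carbonyl oxygen O5 outside it. Inside the ring C7 is joined on one side to the ring oxygen O9 and on the other side to C3. C3 carries an amino group. A methylene group links C3 to O9 and completes the ring.

What has to happen? The products are `[C-:7]#[O+:5]` and `N[C@H:3]1C[O:9]1`. C7 and O5 leave as one small molecule, so C3-C7 breaks and O9-C7 breaks. What remains must close again, so C3-O9 forms, and the ring that is left has three atoms.

What would you guess from the drawing alone? A forecaster who saw only the structures tried this. The forecaster reasoned that the amino group on C3 could support positive character there, so that C3-C7 should give way before O9-C7. It expected O9-C7 to rupture afterwards, with O9 moving over to close on C3. The forecaster pictured a path in two stages through one saddle, and it thought that cleavage of C3-C7 would fill the opening stage. The forecaster concluded that the transition state would be late, because it thought the costly ring contraction would come only once C3-C7 had largely gone. For the height, the forecaster argued that loosening two bonds at one carbon should be expensive, and it expected the amino group to take away only part of that cost.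

Now walk along the path with me. Two conventions are needed. On energies: unless something else is named, an energy here is an electronic energy at B3LYP-D3(BJ)/def2-SVP in the gas phase, and a barrier is counted from the minimum at the reactant end of the path. On bonds: by bond order is meant the Wiberg bond order in the IAO basis, by charge the IAO charge.

Where do the three reacting atoms stand at the start of the stretch? The calculation gives this answer for the molecule: at 1% of the stretch of the path in which the bonds change the electronic energy at B3LYP-D3(BJ)/def2-SVP in the gas phase is 13.2 kcal/mol above the minimum at the reactant end of the path, with C3-O9 at 2.17 Å (bond order 0.05), C3-C7 at 1.77 Å (0.77), O9-C7 at 1.36 Å (1.06).

Keep your eye on the distance between C3 and O9, and on how much holds C7 to the ring. Where is the top? According to the calculation, the transition state comes at 55% of the stretch of the path in which the bonds change. On that position: the blind forecast that the transition state would be late holds: judged by how far the bond changes have come, the transition state is late.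

Now look beyond the top, where the departing fragment and the closing ring can be inspected side by side. The calculation finds that at 75% of the stretch of the path in which the bonds change the electronic energy at B3LYP-D3(BJ)/def2-SVP in the gas phase is 51.6 kcal/mol above the minimum at the reactant end of the path, with C3-O9 at 2.07 Å (bond order 0.41), C3-C7 at 2.97 Å (0.01), O9-C7 at 2.34 Å (0.14).

Do the bonds change in one go or in sequence? For the closing bond the calculation is clear: along the path C3-C7 changes before C3-O9. The other breaking bond gets the same treatment, and along the path O9-C7 changes before C3-O9. And the two breaking bonds against each other? On that sequence: the blind forecast that C3-C7 would change before O9-C7 along the path has the numbers leaning in its favour: they put C3-C7 ahead, though not by enough on every measure for a firm call. On the form of the path: the forecast that the path would run in two stages does not hold: the path has a single stage.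

How high is the climb? The calculation gives a barrier of 59.9 kcal/mol in electronic energy above the minimum at the reactant end of the path at B3LYP-D3(BJ)/def2-SVP in the gas phase. A second treatment on the same geometry gives a barrier of 59.5 kcal/mol in electronic energy above the minimum at the reactant end of the path at ωB97M-V/def2-TZVP//B3LYP-D3(BJ)/def2-SVP in the gas phase. On the height: the blind forecast of 48.0 kcal/mol for the barrier in electronic energy above the minimum at the reactant end of the path at B3LYP-D3(BJ)/def2-SVP in the gas phase came out 11.9 kcal/mol too low.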